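Let us start where the forecaster starts, with nothing but the two drawings on the board. The forecaster thought at once of a dipole adding across a ring double bond that carries a carbonyl group on either side. To keep the names straight: partner A is `C[CH:7]=[N+:3]=[N-:6]`, which bears N3, N6 and C7, and partner B is `CC(=O)C1=CC(=O)[CH:8]=[CH:5]C1=O`, which bears C5 and C8. As drawn, two new bonds are needed. C7-C5 forms, N6-C8 forms, and the product carries a new five-membered ring fused to the six-membered one. C5-C8 drops to a single bond in the drawing, and so does C7-N3.

Now the reasoning itself. The forecaster reasoned that C7 is the nucleophilic end of its molecule, and that the methyl group on it should make it more so. It reasoned that the ring alkene should accept electrons readily, since two carbonyl groups flank it and an acetyl group sits further round the ring. A pairing of that kind should react with ease, and the forecaster expected the climb from the complex to be an easy one for a cycloaddition. On geometry, the forecaster argued that charge would flow out of the diazo carbon into the alkene, and that negative charge gathering at C8 should be steadied by the neighbouring carbonyl group. The carbon-carbon contact was therefore expected to be the tighter of the two at the saddle point, with the nitrogen-carbon contact expected to be clearly longer. Finally, the forecaster reasoned that two sigma bonds bought for a pi bond and a weak dipole pi system should release a good deal of energy, and that the saddle point should therefore be early.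

We turn to the optimised saddle point, where the reacting atoms form a ring of five, and we take the carbon-carbon contact to begin with. The calculation finds C7-C5 at 2.15 Å at the transition state. The forecast of 2.25 Å for C7-C5 came out 0.10 Å too long, which counts as a hit. For scale, the same pair of atoms ends with C7-C5 at 1.56 Å at the product end of the path.

Across the ring we look at the nitrogen end, and the structure has N6-C8 at 2.32 Å at the transition state. On this distance, the forecast of 2.60 Å for N6-C8 came out 0.28 Å too long.

Next we ask how far the bonding has come, and for that we need a convention: by bond order is meant the Wiberg bond order in the IAO basis, by charge the IAO charge, at B3LYP-D3(BJ)/def2-SVP. In those terms C7-C5 stands at 41% of its change in bond order at the transition state, and N6-C8 stands at 29% of its change in bond order. Averaging is done for us: on average the two forming bonds stand at 35% of their change in bond order. As for where the saddle point lies along the path, the blind forecast that the transition state would be early holds: the saddle point is early.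

We also want the flow of charge between the two molecules, and in the computed structure partner A has given up 0.24 e of charge at the transition state.

That leaves the energies, and before we write any on the board we fix how they are counted: energies are given in electronic energy at ωB97M-V/def2-TZVP//B3LYP-D3(BJ)/def2-SVP in the gas phase, unless something else is named, and a barrier is counted from the complex of the two partners. Between the two ends we get a reaction energy in electronic energy between the minima at the two ends of the path at ωB97M-V/def2-TZVP//B3LYP-D3(BJ)/def2-SVP in the gas phase that comes to -27.1 kcal/mol. The climb itself comes out as a barrier in electronic energy above the complex of the two partners at ωB97M-V/def2-TZVP//B3LYP-D3(BJ)/def2-SVP in the gas phase that comes to 12.7 kcal/mol. The blind forecast of 9.0 kcal/mol for the barrier in electronic energy above the complex of the two partners at ωB97M-V/def2-TZVP//B3LYP-D3(BJ)/def2-SVP in the gas phase came out 3.7 kcal/mol too low.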